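`C=[C:6](C)[CH:7]([OH:2])[C:1](C(C)C)=[O:9]`

The ring of reacting atoms at the saddle point of this step has six members, C1, C6, C7, O2, H2 and O9, and the reaction is drawn as `C=[C:6](C)[CH:7]([OH:2])[C:1](C(C)C)=[O:9]>>C=[C:6](C)[C:1](C(C)C)([OH:9])[CH:7]=[O:2]`. The steps classed with this one are steps that start from one molecule, taken from two public data sets and computed anew; they share one pattern of bonds with it: a carbon-carbon bond forms, a hydrogen-oxygen bond forms, a carbon-carbon bond breaks, a hydrogen-oxygen bond breaks, a carbon-oxygen single bond becomes a double bond and a carbon-oxygen double bond becomes a single bond. In the steps of one class the same bonds change and the same ones share an atom; the members have at most 10 non-hydrogen atoms.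

The reactant is an open-chain alpha-hydroxy ketone. Its carbonyl carbon C1 bears an isopropyl group and the doubly bonded oxygen O9, and it is joined to C7. The neighbouring carbon C7 bears one hydrogen, the hydroxyl oxygen O2, which carries H2, and C6. C6 is the substituted end of an alkene: with a methyl group and a methylene end on it, it belongs to an isopropenyl group, and through C6 this group is attached to C7. Between the carbons C7 and C1 the isopropenyl group changes its point of attachment: C7-C6 breaks and C1-C6 forms. Between the two oxygens the hydrogen changes hands in the same step: O2-H2 breaks and O9-H2 forms. The two carbon-oxygen bonds change as well: C7-O2 rises to a double bond, and C1-O9 drops to a single bond. In the product, an alpha-hydroxy aldehyde, C1 bears the isopropyl group, the isopropenyl group through the new bond C1-C6, the hydroxyl oxygen O9 with the former H2, and C7, now a formyl carbon holding one hydrogen and the doubly bonded O2.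

In this class one molecule passes through the saddle point; level, geometries and harmonic frequencies: B3LYP-D3(BJ)/def2-SVP, gas phase; both barriers count from the minimum at the reactant end of the path. A barrier with zero-point energy is the electronic barrier plus the change in the energy that vibrations retain at absolute zero. A correction of -2.5 kcal/mol leads from this step's barrier of 43.6 kcal/mol in electronic energy to 41.1 kcal/mol with zero-point energy. The class is counted over 162 steps: their median correction is -3.3 kcal/mol, and four in five of them fall between -4.6 kcal/mol and -2.2 kcal/mol; the step told here lies inside that range. With only the electronic barrier of a further step in hand: take off 3.3 kcal/mol, keep 1.3 kcal/mol as margin; at least four of five counted steps lay inside. The rule's answer for this step is 40.3 kcal/mol, the calculated barrier 41.1 kcal/mol; they part by 0.8 kcal/mol: inside the margin.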